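In `CO[C:4](=[CH2:6])[O:8][CH2:1][C:7](c1ccncc1)=[CH2:2]` a methoxy group and O8 sit on C4, which also carries the methylene end C6; O8 is joined to C1, C1 to C7, and C7 bears a 4-pyridyl group and the methylene end C2. In `CCO[C:7](=[CH2:2])[CH2:1][O:8][C:4](OC)=[CH2:6]` the same chain carries an ethoxy group on C7, and nothing else differs. The step as drawn is `CO[C:4](=[CH2:6])[O:8][CH2:1][C:7](c1ccncc1)=[CH2:2]>>CO[C:4]([CH2:6][CH2:2][C:7](c1ccncc1)=[CH2:1])=[O:8]`. In it C6-C2 forms and O8-C1 breaks. C4-O8 and C1-C7 each rise to a double bond, and C6-C4 and C7-C2 each drop to a single bond. The varied group stands on C7, which is neither end of O8-C1 nor end of C6-C2; it is bonded to C1 and to C2, the atoms next to it that gain or lose a partner.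

From the structures the forecaster reasoned that the group on C7 would act through the electronic state of the whole allyl fragment. It reasoned that an aryl ring on C7 would spread unpaired density there in the manner of a benzylic position (a mistake for an allyl fragment, which carries its unpaired electron on its ends, C1 and C2; C7 gains radical character only so far as a transition state is diyl-like instead), and that the ring would stabilise the alkene of the reactant only modestly. The forecaster thought the ethoxy group would stabilise the reactant strongly through lone-pair donation into the C7-C2 double bond, and it expected that conjugation to be partly lost during the shift of the double bond. Having placed unpaired density on C7, it judged that ethoxy would stabilise radical-like character there less well than an aryl ring. The forecaster concluded that the 4-pyridyl member would have the lower barrier, by a gap that it also estimated.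

Unless something else is named, an energy here is an electronic energy at ωB97M-V/def2-TZVP on geometries from B3LYP-D3(BJ)/def2-SVP in the gas phase and a barrier is counted from the reactant at its lowest located minimum. Each member's transition state is a boat; the chair paths are not compared here. The blind forecast that the 4-pyridyl member would have the lower barrier holds: the barrier in electronic energy above the reactant at its lowest located minimum at ωB97M-V/def2-TZVP//B3LYP-D3(BJ)/def2-SVP in the gas phase for the ethoxy member, 30.8 kcal/mol, is higher than that for the 4-pyridyl member, 25.9 kcal/mol. On the size of the gap, the blind forecast of 2.0 kcal/mol for the gap by which the 4-pyridyl member would lie below the other, both barriers taken in electronic energy above the reactant at its lowest located minimum at ωB97M-V/def2-TZVP//B3LYP-D3(BJ)/def2-SVP in the gas phase, came out 2.9 kcal/mol too small. In the calculation, the barrier in electronic energy above the reactant at its lowest located minimum at ωB97M-V/def2-TZVP//B3LYP-D3(BJ)/def2-SVP in the gas phase of the ethoxy member lies 4.9 kcal/mol above that of the 4-pyridyl member.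

The transition states come next, beginning with the new bond at C2, the atom bonded to C7. C6-C2 at the transition state of the 4-pyridyl member, 2.43 Å, is shorter than that bond at the transition state of the ethoxy member, 2.54 Å. At C1, the other neighbour of C7, O8-C1 at the transition state of the ethoxy member, 1.92 Å, is longer than that bond at the transition state of the 4-pyridyl member, 1.80 Å. How far the bonds have come needs a measure: bond orders are Wiberg bond orders in the IAO basis, at B3LYP-D3(BJ)/def2-SVP. By that measure, the mean share of their change in bond order that the two forming and breaking bonds have made at the transition state of the 4-pyridyl member, 37%, and that at the transition state of the ethoxy member, 39%, are about the same. The transition state is early in both members. O8-C1 is further along than C6-C2 at the transition state of the ethoxy member. For the evenness of the change, the synchronicity at the transition state of the 4-pyridyl member, 0.79, is larger than that at the transition state of the ethoxy member, 0.62.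

The step ends at `C=C(CCC(=O)OC)c1ccncc1` for the 4-pyridyl member and at `C=C(CCC(=O)OC)OCC` for the ethoxy member. The reaction energy in electronic energy between the reactant and the product, each at its lowest located minimum at ωB97M-V/def2-TZVP//B3LYP-D3(BJ)/def2-SVP in the gas phase for the 4-pyridyl member, -37.2 kcal/mol, and that for the ethoxy member, -37.9 kcal/mol, are about the same. The barrier in electronic energy above the reactant at its lowest located minimum at B3LYP-D3(BJ)/def2-SVP in the gas phase for the ethoxy member, 23.7 kcal/mol, is higher than that for the 4-pyridyl member, 21.3 kcal/mol.

Does the C6-C2 distance at the transition state go with the barrier here?

In this pair the lower barrier in electronic energy above the reactant at its lowest located minimum at ωB97M-V/def2-TZVP//B3LYP-D3(BJ)/def2-SVP in the gas phase goes with the shorter C6-C2 distance at the transition state.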